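`[H]/[N:2]=[N:9]/[CH:1]1CC(C)(C)[C:7]1=O`

Student: How high is the barrier of this ring expansion, and how much does the number move when the level of theory changes?

Tutor: Begin with the bonds. N2-C7 forms and C7-C1 breaks; these are the two changes that the drawn structures demand. The reactant is `[H]/[N:2]=[N:9]/[CH:1]1CC(C)(C)[C:7]1=O`. In it C1 is a ring carbon of a four-membered ketone, C7 is the carbonyl carbon beside it, and C1 carries the chain N9, N2, with a hydrogen on N2. The product is `CC1(C)C[CH:1]=[N:9][NH:2][C:7]1=O`. There C7 has left C1 and is bonded to N2, so both nitrogen atoms now lie inside the ring, which has six members. The drawn structures show two further changes. C1-N9 rises to a double bond. N2-N9 drops to a single bond. The hydrogen stays on N2 throughout.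

At the saddle point the reacting atoms C1, N9, N2 and C7 form a ring of four atoms: C7 passes from one end of the chain to the other.

Now the questions. How high is the climb to that saddle point? What do other functionals give for it? A convention comes before any energy: the level is B3LYP-D3(BJ)/def2-SVP in the gas phase and the energies are given in electronic energy, unless something else is named; a barrier is counted from the minimum at the reactant end of the path.

The saddle point and the minima on both sides were optimised once, and every other level is a single point on those structures. As for the barrier, with the saddle point and the minima on both sides kept as optimised at B3LYP-D3(BJ)/def2-SVP, the barrier in electronic energy above the minimum at the reactant end of the path in the gas phase comes to 36.2 kcal/mol at B3LYP/def2-SVP, 36.6 kcal/mol at M06-2X/def2-TZVP, 37.1 kcal/mol at ωB97M-V/def2-TZVP and 34.8 kcal/mol at B3LYP-D3(BJ)/def2-SVP.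

What lies at the other end of the path? At the geometry's own level the calculation gives a reaction energy of -46.4 kcal/mol in electronic energy between the minima at the two ends of the path at B3LYP-D3(BJ)/def2-SVP in the gas phase. For the same functional alone it gives a reaction energy of -45.1 kcal/mol in electronic energy between the minima at the two ends of the path at B3LYP/def2-SVP//B3LYP-D3(BJ)/def2-SVP in the gas phase. The next functional gives a reaction energy of -44.7 kcal/mol in electronic energy between the minima at the two ends of the path at M06-2X/def2-TZVP//B3LYP-D3(BJ)/def2-SVP in the gas phase. The third gives a reaction energy of -42.3 kcal/mol in electronic energy between the minima at the two ends of the path at ωB97M-V/def2-TZVP//B3LYP-D3(BJ)/def2-SVP in the gas phase.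

Now the shifts of the barrier against the geometry's own level, in the same order. As for the dispersion term, at B3LYP-D3(BJ)/def2-SVP, in electronic energy, the D3(BJ) dispersion term lowers the barrier, counted from the minimum at the reactant end of the path, by 1.4 kcal/mol. Then the second functional: going from B3LYP-D3(BJ)/def2-SVP to M06-2X/def2-TZVP//B3LYP-D3(BJ)/def2-SVP, in electronic energy in the gas phase, raises the barrier, counted from the minimum at the reactant end of the path, by 1.9 kcal/mol. And for the third, going from B3LYP-D3(BJ)/def2-SVP to ωB97M-V/def2-TZVP//B3LYP-D3(BJ)/def2-SVP, in electronic energy in the gas phase, raises the barrier, counted from the minimum at the reactant end of the path, by 2.3 kcal/mol.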